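What has to change between `CO[C:1](=[CH2:5])[O:3][CH2:8][C:4](c1ccoc1)=[CH2:2]` and `CO[C:1]([CH2:5][CH2:2][C:4](c1ccoc1)=[CH2:8])=[O:3]`? One bond forms, C5-C2, between the two terminal methylene carbons. One bond breaks, O3-C8. Around them the double bonds are redrawn: C1-O3 rises to a double bond, C8-C4 rises to a double bond, C5-C1 drops to a single bond, and C4-C2 drops to a single bond. The methoxy group on C1 and the furyl ring on C4 are carried along unchanged.

What does the saddle point look like? In the optimised structure the reacting atoms form a ring of six atoms, a chair. That structure and the minima on both sides were optimised at B3LYP-D3(BJ)/def2-SVP; every other level named below is a single point on those structures.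

A sceptic then asks what a barrier quoted for this step means. The convention has to be fixed: unless something else is named, an energy here is an electronic energy at B3LYP-D3(BJ)/def2-SVP in the gas phase, and a barrier is counted from the reactant at its lowest located minimum.

How far does the number depend on the level chosen? Start with the geometry's own functional and another basis set: going from B3LYP-D3(BJ)/def2-SVP to B3LYP-D3(BJ)/def2-TZVP//B3LYP-D3(BJ)/def2-SVP, in electronic energy in the gas phase, moves the barrier, counted from the reactant at its lowest located minimum, by 0.8 kcal/mol, which counts as about the same. What of a different functional? The single points show that going from B3LYP-D3(BJ)/def2-SVP to M06-2X/6-311+G(d,p)//B3LYP-D3(BJ)/def2-SVP, in electronic energy in the gas phase, raises the barrier, counted from the reactant at its lowest located minimum, by 4.2 kcal/mol. Next comes a third functional, taken with three basis sets in turn. With the same basis set as just used, going from B3LYP-D3(BJ)/def2-SVP to ωB97X-D/6-311+G(d,p)//B3LYP-D3(BJ)/def2-SVP, in electronic energy in the gas phase, raises the barrier, counted from the reactant at its lowest located minimum, by 3.5 kcal/mol. On the geometry's own basis set, going from B3LYP-D3(BJ)/def2-SVP to ωB97X-D/def2-SVP//B3LYP-D3(BJ)/def2-SVP, in electronic energy in the gas phase, raises the barrier, counted from the reactant at its lowest located minimum, by 5.3 kcal/mol. Finally, going from B3LYP-D3(BJ)/def2-SVP to ωB97X-D/def2-TZVP//B3LYP-D3(BJ)/def2-SVP, in electronic energy in the gas phase, raises the barrier, counted from the reactant at its lowest located minimum, by 4.5 kcal/mol.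

Which barriers stand behind these shifts? In the same order of levels, keeping the structures of the saddle point and of the minima on both sides as B3LYP-D3(BJ)/def2-SVP gave them, the barrier in electronic energy above the reactant at its lowest located minimum in the gas phase is 20.9 kcal/mol at B3LYP-D3(BJ)/def2-SVP, 20.1 kcal/mol at B3LYP-D3(BJ)/def2-TZVP, 25.1 kcal/mol at M06-2X/6-311+G(d,p), 24.5 kcal/mol at ωB97X-D/6-311+G(d,p), 26.2 kcal/mol at ωB97X-D/def2-SVP and 25.4 kcal/mol at ωB97X-D/def2-TZVP.

And what does the step give back once the chair is passed? The geometry's own level yields a reaction energy of -36.4 kcal/mol in electronic energy between the separate, relaxed molecules of the two sides at B3LYP-D3(BJ)/def2-SVP in the gas phase. For the second functional the single points return a reaction energy of -35.6 kcal/mol in electronic energy between the separate, relaxed molecules of the two sides at M06-2X/6-311+G(d,p)//B3LYP-D3(BJ)/def2-SVP in the gas phase. For the third, computed with that same basis set, the answer is a reaction energy of -39.1 kcal/mol in electronic energy between the separate, relaxed molecules of the two sides at ωB97X-D/6-311+G(d,p)//B3LYP-D3(BJ)/def2-SVP in the gas phase.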